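Which bonds change in the step `N#C/[CH:8]=[CH:4]/C(F)(F)F.FC(F)(F)[C:9](=[O:6])[O:10][OH:1]>>N#C[C@@H:8]1[C@@H:4](C(F)(F)F)[O:1]1.FC(F)(F)[C:9]([OH:6])=[O:10]`, and how high is its barrier?

C8-O1, C4-O1 and H1-O6 form, and O1-H1 and O1-O10 break. Three bonds that neither form nor break change their order as drawn: C8-C4 drops to a single bond, O10-C9 rises to a double bond, and C9-O6 drops to a single bond.

The two partners are `N#C/[CH:8]=[CH:4]/C(F)(F)F` and `FC(F)(F)[C:9](=[O:6])[O:10][OH:1]`. In the alkene, C8 and C4 are joined by the double bond; C8 bears the cyano group, C4 bears the trifluoromethyl group, and each of them carries one hydrogen. In the peroxy acid, C9 bears a trifluoromethyl group, a double bond to O6 and a single bond to O10; O10 is bonded to O1, and O1 carries H1. O1 is the end oxygen of the chain C9, O10, O1, and it is the atom that passes to the alkene. Its two bonds in the reactant are O1-O10 and O1-H1, and both break. Its two new bonds are C8-O1 and C4-O1, which bridge C8 and C4.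

The product `N#C[C@H:8]1[O:1][C@@H:4]1C(F)(F)F` is an epoxide: a three-membered ring of two carbons and one oxygen, with the cyano group on one carbon and the trifluoromethyl group on the other. H1 moves to O6, the carbonyl oxygen of the peroxy acid. O10, a peroxide oxygen in the reactant, becomes the carbonyl oxygen at C9, and O6 becomes the hydroxyl oxygen, which gives the second product, trifluoroacetic acid, `O=C(O)C(F)(F)F`. Every species as drawn is neutral. All of these changes belong to one step with one saddle point, and the height of that saddle point is the next question.

Energies are electronic, at B3LYP-D3(BJ)/def2-SVP; the barrier is counted from the complex of the two partners; each number in a solvent rests on single points at the gas-phase geometries and is set against the gas phase; 0.5 kcal/mol or less counts as about the same. The calculation gives this step a barrier of 23.5 kcal/mol in the gas phase. The conductor-like model lowers the barrier by 2.6 kcal/mol in acetonitrile and lowers it by 1.4 kcal/mol in toluene. SMD lowers the barrier by 2.2 kcal/mol in acetonitrile and lowers it by 1.0 kcal/mol in toluene. For each solvent the two continuum models, the conductor-like one and SMD, give barriers within 0.5 kcal/mol of each other. Charges are IAO charges. The named atoms as drawn are the alkene carbons C8 and C4, the peroxy oxygens O1 and O10, the carbonyl carbon C9 with its oxygen O6, and the hydrogen H1, and the bonds that change at them are C8-O1, C4-O1 and H1-O6, which form, O1-H1 and O1-O10, which break, C8-C4 and C9-O6, which drop to single bonds, and O10-C9, which rises to a double bond. At the transition state the named atoms bear about as much charge, signs aside, as at the reactant end of the path. In every 100 steps computed alike whose named atoms bear about as much charge, signs aside, at the transition state, acetonitrile in the conductor-like model lowers the barrier in 47, raises it in 18 and leaves it about the same in 35: this step belongs to the 47 with the lower barrier; in SMD acetonitrile lowers this step's barrier.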